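`[CH:4]#[N+:5][CH2-:7].C/[CH:3]=[CH:8]/C>>C[C@@H:3]1[CH:4]=[N:5][CH2:7][C@H:8]1C`

`[CH:4]#[N+:5][CH2-:7].CS(=O)(=O)/[CH:3]=[CH:8]/C>>CS(=O)(=O)[C@@H:3]1[CH:4]=[N:5][CH2:7][C@H:8]1C`

One class holds both reactions shown: taken from left to right as drawn, either one is a 1,3-dipolar cycloaddition of a nitrile ylide to an alkene.

Both reactions take the same nitrile ylide on the left-hand side: a three-atom chain C4, N5, C7 with its triple bond at the C4 end, a positive charge on N5 and a negative charge on C7. Each pairs it with an alkene whose double bond joins C3 and C8, and C8 carries a methyl group in both. The alkene of the methyl member has a second methyl group on C3; the alkene of the methylsulfonyl member has the methylsulfonyl group there, joined through its sulfur. The right-hand side of each reaction is a single molecule with one five-membered ring, made of four carbons and one nitrogen, and it has no formal charges. Two bonds form, the same in both: C4-C3 and C7-C8. C3-C8 drops to a single bond, and the ylide's carbon-nitrogen triple bond is a double bond in the ring. Around the ring the atoms read C3, C4, N5, C7, C8. The one group that is changed sits directly on C3, an atom whose bonds change, on the left-hand side and on the right-hand side alike; in the ring its carbon's neighbours are C4 and C8.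

Structures are not part of the comparison: reactants and products are those optimised at B3LYP-D3(BJ)/def2-SVP for both levels; the four reaction energies are electronic energies, computed for the gas phase; for both members the reaction energy is taken between the separate, relaxed molecules of the two sides, right-hand side less left-hand side; which member has the lower, that is the more negative, reaction energy is said only for differences above 1.0 kcal/mol. For the reaction energy at B3LYP/def2-SVP the calculation returns -62.5 kcal/mol for the methyl member and -64.1 kcal/mol for the methylsulfonyl member: the methylsulfonyl member is lower in reaction energy by 1.6 kcal/mol. The reaction energies at B3LYP-D3(BJ)/def2-SVP are -68.7 kcal/mol (the methyl member) and -72.2 kcal/mol (the methylsulfonyl member); the two differ by 3.5 kcal/mol, with the methylsulfonyl member the lower. The methylsulfonyl member's reaction energy less the methyl member's equals the energy of an exchange on paper, in which the methylsulfonyl member's reaction runs forwards and the methyl member's backwards. From B3LYP/def2-SVP to B3LYP-D3(BJ)/def2-SVP, -6.2 kcal/mol is the shift of the methyl member's reaction energy and -8.1 kcal/mol that of the methylsulfonyl member's: the difference goes from -1.6 kcal/mol to -3.5 kcal/mol, a change of 1.9 kcal/mol. For this class the count runs over 149 pairs, which draw on 176 reactions: signs aside, the median is 7.4 kcal/mol for a reaction energy's shift and 0.7 kcal/mol for a difference's change, and 1.1 kcal/mol bounds the change in eight pairs out of ten; a lower member can be named at B3LYP/def2-SVP in 91 pairs: at B3LYP-D3(BJ)/def2-SVP the same member is lower in 84, the other in 2, and the call is too close in 5; this pair was itself counted. For a pair of the class that was not counted, the difference at B3LYP/def2-SVP serves as the estimate at B3LYP-D3(BJ)/def2-SVP, to within 1.1 kcal/mol eight times out of ten; the ranking is kept in 84 of 91 ranked pairs; the 0.7 kcal/mol of a difference compares with 7.4 kcal/mol for a reaction energy on its own: at least double; the 1.1 kcal/mol reflects how the differences scatter, not how accurate either level is. This pair: a change of 1.9 kcal/mol in the difference, outside the 1.1 kcal/mol that covers eight pairs in ten; and the methylsulfonyl member keeps the lower reaction energy from B3LYP/def2-SVP to B3LYP-D3(BJ)/def2-SVP.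

How often such an estimate holds was counted on some computed cases of the class; for further cases it may hold less often.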